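What sits on the reacting atoms can be read straight from the drawing: `[CH2:1]=[CH:3][CH:5]=[O:6].C1CO[CH:9]=[CH:2]C1>>C1CO[C@H:9]2[CH2:1][CH:3]=[CH:5][O:6][C@H:2]2C1`. As drawn, from left to right, this step is a hetero-Diels-Alder reaction of a heterodiene with an alkene.

The heterodiene, `[CH2:1]=[CH:3][CH:5]=[O:6]`, is an unsaturated aldehyde, with C1, C3, C5 and O6 in a chain. C1 is a methylene end with two hydrogens on it. C3 carries one hydrogen and links the carbon-carbon double bond to the carbonyl group. C5 is the aldehyde carbon, with one hydrogen, and O6 is its carbonyl oxygen, which bears no further group. The alkene, `[CH:2]1=[CH:9]OCCC1`, is a six-membered ring holding one oxygen and one double bond, C9-C2. C9 sits directly on the ring oxygen and bears one hydrogen, which makes this partner a cyclic enol ether. C2 bears one hydrogen and a ring methylene group, and two further methylene groups complete the ring between that carbon and the ring oxygen.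

Two bonds form: C1-C9, from the methylene end to the carbon on the ring oxygen, and O6-C2. In the same step C1-C3, C5-O6 and C9-C2 each drop to a single bond, and C3-C5 rises to a double bond. At the saddle point the reacting atoms form a ring of six atoms, and the shape is endo. The product has a new six-membered ring, fused to the old one along C9-C2, and this new ring holds O6 and the C3-C5 double bond. C9 now bears C1 and the old ring oxygen, C2 bears O6 and its ring methylene, and each keeps one hydrogen.

Geometries from B3LYP-D3(BJ)/def2-SVP; on them electronic energies in the gas phase, barriers from the separated molecules. This step's barrier is 30.6 kcal/mol at B3LYP/def2-SVP and 23.0 kcal/mol at B3LYP-D3(BJ)/def2-SVP: it moves by -7.6 kcal/mol. In its class, 153 steps computed alike, the same change comes to -7.4 kcal/mol in the median and to between -8.5 kcal/mol and -6.5 kcal/mol in eight of ten: this step lies inside that span. In eight of ten or more of these steps the class's median, added to the barrier at B3LYP/def2-SVP, gave the barrier at B3LYP-D3(BJ)/def2-SVP to within 1.1 kcal/mol: on a next step of the class computed alike allow for that much. Held against this step: the sum, 23.2 kcal/mol, lies 0.2 kcal/mol from the barrier at B3LYP-D3(BJ)/def2-SVP, 23.0 kcal/mol: inside the allowance.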